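Student: Which bonds change in this step, `C[Se@@:4]([CH2:3][C:1](C(F)(F)C(F)(F)F)=[CH2:5])=[O:9]>>C[Se:4][O:9][CH2:5][C:1](C(F)(F)C(F)(F)F)=[CH2:3]`, and what barrier belongs to it?

Tutor: C5-O9 has to be made, and C3-Se4 has to be broken. The step drawn here, read from left to right, is a [2,3]-sigmatropic rearrangement of an allylic sulfoxide or selenoxide (the Mislow-Evans type). Take the reactant on its own. As drawn, Se4 carries three atoms: the carbon of a methyl group, the oxygen O9 through a double bond, and the methylene carbon C3. The selenium centre is drawn with a defined configuration. C3 is joined by a single bond to C1. C1 is the inner carbon of the alkene: it carries C3, a pentafluoroethyl group and, through the double bond, the terminal methylene carbon C5. C5 bears two hydrogens beside that double bond, and O9 is bonded to selenium alone. In the reactant, O9 and C5 therefore stand apart, and the chain between them runs through Se4, C3 and C1. Three other bonds change their order in this step. C1-C3 rises to a double bond, C5-C1 drops to a single bond, and Se4-O9 drops to a single bond. At the saddle point, the reacting atoms C3, C1, C5, O9 and Se4 form a ring of five atoms. New in the product, `[CH2:3]=[C:1]([CH2:5][O:9][Se:4]C)C(F)(F)C(F)(F)F`, is an open-chain link from C5 through O9 to Se4, with C3 as the terminal methylene, the pentafluoroethyl group still on C1, and the methyl group as the one carbon left on Se4. On geometries from B3LYP-D3(BJ)/def2-SVP throughout: electronic energies in the gas phase, with barriers from the reactant at its lowest located minimum. This step's barrier reads 7.2 kcal/mol at B3LYP-D3(BJ)/def2-SVP and 14.9 kcal/mol at ωB97M-V/def2-TZVP, a move by +7.7 kcal/mol. The 99 steps of its class computed alike show +12.1 kcal/mol in the median for that change, eight of ten between +7.3 kcal/mol and +13.6 kcal/mol: this step lies inside that span. Add the class's median to a barrier at B3LYP-D3(BJ)/def2-SVP: in eight of ten or more of these steps the sum lay within 4.8 kcal/mol of the barrier at ωB97M-V/def2-TZVP; on a next step of the class allow for as much. This step's own sum, 19.3 kcal/mol, misses its barrier at ωB97M-V/def2-TZVP by 4.4 kcal/mol: within the allowance; with nothing added the two barriers lie 7.7 kcal/mol apart; this step is one of the 99 steps counted.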